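In `C[C:3]#[CH:8].FC(F)[S:7][OH:1]>>C[C:3](=[CH2:8])[S@:7](C(F)F)=[O:1]`, a methyl group sits on C3 of the carbon-carbon triple bond, while C8 at the other end carries only its own hydrogen. On the other side, S7 bears a difluoromethyl group and O1, and O1 in turn holds H1. Partner A is `[CH:8]#[C:3]C`, which bears C3 and C8, and partner B is `[OH:1][S:7]C(F)F`, which bears O1, H1 and S7. The step drawn here, read from left to right, is a syn addition of a sulfenic acid to an alkyne over five centres, giving the vinyl sulfoxide. Three bonds are at stake in the drawing: C8-H1 and C3-S7 form, and O1-H1 breaks, while the C3-C8 triple bond drops to a double bond and O1 stays on S7 and ends doubly bonded to it. H1 thus moves from O1 to C8, and S7 lands on C3, the carbon bearing the methyl group. How long are the three bonds at the transition state? The optimised structure, a saddle point with a single imaginary frequency of 1139i cm-1, has lengths of 1.37 Å for C8-H1 and 2.45 Å for C3-S7 and 1.22 Å for O1-H1 at the transition state. Which bonds carry the motion of this mode? C8-H1 makes up 49% of the stretching of the three forming and breaking bonds in the imaginary mode, O1-H1 makes up 51% of the stretching of the three forming and breaking bonds in the imaginary mode and C3-S7 makes up 0% of the stretching of the three forming and breaking bonds in the imaginary mode. By bond order is meant the Wiberg bond order in the IAO basis, by charge the IAO charge, at B3LYP-D3(BJ)/def2-SVP. How far has each bond travelled from its starting value? C8-H1 has covered 44% of the way to its product bond order at the transition state, O1-H1 has covered 44% of the way to its product bond order, and C3-S7 has covered 38% of the way to its product bond order. For the hydrogen in transit, at the transition state, O1-H1 and C8-H1 are about equally far along. Where between reactant and product does the structure lie? The saddle point is central, and the path has a single stage. Which partner gives electrons on the way to this point? In the computed charges, partner B has given up 0.05 e of charge at the transition state, and partner A has taken up 0.05 e of charge at the transition state. How high is the climb to the transition state? Here the level is B3LYP-D3(BJ)/def2-TZVP//B3LYP-D3(BJ)/def2-SVP in the gas phase, energies are told in electronic energy and a barrier is measured from the separated molecules, save where something else is named. The calculation gives an 11.7 kcal/mol barrier at B3LYP-D3(BJ)/def2-TZVP//B3LYP-D3(BJ)/def2-SVP in the gas phase, in electronic energy, above the separated molecules. What does it cost to bend each partner into shape, and what does their interaction return? For this geometry, the 17.3 kcal/mol of electronic energy to distort partner A, the 27.1 kcal/mol of electronic energy to distort partner B and the electronic interaction energy of -35.3 kcal/mol between them add up to the barrier of 9.1 kcal/mol in electronic energy above the separated molecules at B3LYP-D3(BJ)/def2-SVP in the gas phase. Where does the step end? The calculation puts it at a -28.0 kcal/mol reaction energy at B3LYP-D3(BJ)/def2-TZVP//B3LYP-D3(BJ)/def2-SVP in the gas phase, in electronic energy, between the separate, relaxed molecules of the two sides.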